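Two groups stand on or next to the reacting atoms of `COc1cccc([C:1]2=[CH:8][C@@H:5](C)[N:9]=[N:4][CH2:3]2)c1>>COc1cccc([C:1](/[CH:8]=[CH:5]/C)=[CH2:3])c1.[N:9]#[N:4]`: a methyl group on C5, and on C1 an aryl ring that carries a methoxy group meta to C1. The step drawn here, read from left to right, is a retro-Diels-Alder loss of dinitrogen from a 3,6-dihydropyridazine to a diene. The reactant `COc1cccc([C:1]2=[CH:8][C@@H:5](C)[N:9]=[N:4][CH2:3]2)c1` has a six-membered ring of four carbons and two nitrogens, joined in the order C1, C8, C5, N9, N4, C3. C1 and C8 share the carbon-carbon double bond of the ring, and N9 and N4 share its nitrogen-nitrogen double bond. C5 carries one hydrogen besides its methyl group and is drawn with a defined configuration; C8 carries one hydrogen; C3 is a methylene group between N4 and C1. Each nitrogen is bonded to one saturated ring carbon, N9 to C5 and N4 to C3, and the two bonds that break are C5-N9 and C3-N4. The two nitrogens leave as `[N:9]#[N:4]`, where N4-N9, drawn double in the ring, is a triple bond. The carbon chain that remains is the diene `[CH2:3]=[C:1](/[CH:8]=[CH:5]/C)c1cccc(OC)c1`, with C3, C1, C8 and C5 in a line and the methyl group on C5. C1-C3 rises to a double bond, with C3 as a methylene end; C5-C8 rises to a double bond; C8-C1 drops to a single bond. C5 is no stereocentre in the diene, and across C5-C8 the methyl group and C1 are drawn trans to each other. The aryl ring stands on C1, an inner carbon of the diene. The zero of every barrier is the reactant at its lowest located minimum; every barrier here is an electronic energy at B3LYP-D3(BJ)/def2-SVP; the geometries are those optimised in the gas phase, and a solvent model enters by single-point energies on them. This step has a barrier of 10.9 kcal/mol in a conductor-like polarizable continuum model of acetonitrile and one of 11.5 kcal/mol in the SMD (solvation model based on density) continuum model of acetonitrile: the change of model shifts the barrier by +0.6 kcal/mol. Across the 345 steps counted in this class, eight of ten shifts lie from +0.5 kcal/mol to +0.9 kcal/mol, around a median of +0.7 kcal/mol; this step belongs to those counted and lies within that span. As for a further step of this class, the class's rule gives that step's barrier in the SMD model of acetonitrile as the one in the conductor-like model of acetonitrile plus 0.7 kcal/mol, the margin being 0.2 kcal/mol (so far does the span reach from its median); the margin tells how well the one model's barrier can stand in for the other's, nothing on either model's accuracy. For the step at hand, 10.9 kcal/mol plus 0.7 kcal/mol gives 11.6 kcal/mol; the calculation in the SMD model of acetonitrile gives 11.5 kcal/mol, and that leaves 0.1 kcal/mol, inside the margin; the barrier in the conductor-like model of acetonitrile, left as it is, lies 0.6 kcal/mol from the value computed in the SMD model of acetonitrile.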